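`Fc1cccc(/[CH:7]=[CH:3]/[CH2:1][B:4]2OCCO2)c1`

Two groups frame this step as drawn: a fluorinated aromatic ring on C7 and a boron-containing ring on C1, joined through B4. The reactant is `Fc1cccc(/[CH:7]=[CH:3]/[CH2:1][B:4]2OCCO2)c1` and the product is `Fc1cccc([C@H:7]([CH:3]=[CH2:1])[B:4]2OCCO2)c1`. The step drawn here, read from left to right, is a 1,3-borotropic shift of an allylboron compound.

In the reactant, C7 carries one hydrogen atom and the aromatic ring, a six-membered carbon ring with a fluorine atom meta to C7. C7 is doubly bonded to C3, which carries one hydrogen atom, and the two substituents on that double bond, the aromatic ring and C1, stand trans as drawn. C1 is a methylene carbon, singly bonded to C3 and to B4. B4 belongs to a five-membered ring made of boron, two oxygen atoms and two methylene carbons; it has three bonds, two to the ring oxygen atoms and one to C1. Neither oxygen atom nor any atom of the aromatic ring changes a bond in this step, and the boron-containing ring is drawn unchanged on both sides. Four bonds among the atoms C1, C3, C7 and B4 change. B4-C1 breaks and B4-C7 forms; C1-C3 rises to a double bond and C3-C7 drops to a single bond. In the product, C7 is a stereocentre as drawn, bearing hydrogen, the aromatic ring, B4 and C3, and C1 is the terminal methylene end of a vinyl group on C7.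

Electronic energies in the gas phase, barriers from the reactant at its lowest located minimum; both levels on geometries from B3LYP-D3(BJ)/def2-SVP. This step's barrier reads 41.9 kcal/mol at B3LYP-D3(BJ)/def2-SVP and 44.2 kcal/mol at B3LYP-D3(BJ)/def2-TZVP, a move by +2.3 kcal/mol. The 49 steps of its class computed alike show +2.2 kcal/mol in the median for that change, eight of ten between +1.6 kcal/mol and +2.6 kcal/mol: this step lies inside that span. A next step of this class computed alike: its barrier at B3LYP-D3(BJ)/def2-SVP plus the class's median, give or take 0.6 kcal/mol, is what to expect at B3LYP-D3(BJ)/def2-TZVP: it held in eight of ten or more of these steps. For this step the sum is 44.1 kcal/mol and the barrier at B3LYP-D3(BJ)/def2-TZVP 44.2 kcal/mol: 0.1 kcal/mol apart, within the allowance; taken as it is, the barrier at B3LYP-D3(BJ)/def2-SVP misses that at B3LYP-D3(BJ)/def2-TZVP by 2.3 kcal/mol; this step is one of the 49 steps counted.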